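`CC(=O)OC[C:2]1([N+:4](=[O:6])[O-:1])CCCC[CH2:8]1>>CC(=O)OC[C:2]1=[CH:8]CCCC1.[N:4](=[O:6])[OH:1]`

`CCOC(=O)[C:2]1([N+:4](=[O:6])[O-:1])CCCC[CH2:8]1>>CCOC(=O)[C:2]1=[CH:8]CCCC1.[N:4](=[O:6])[OH:1]`

Each of the two reactions drawn here, read from left to right, is a five-centre loss of nitrous acid from a nitroalkane.

The acetoxymethyl member and the ethoxycarbonyl member share one reacting core. Each reactant is a cyclohexane whose ring carbon C2 carries a nitro group and one further substituent. The nitro group is bonded to C2 through N4, and its two oxygens are O1 and O6. Next to C2 in the ring stands the methylene carbon C8, and H8 is one of its two hydrogens. In both reactions H8 passes from C8 to O1: H8-C8 breaks and H8-O1 forms. In the same step C2-N4 breaks, and C8-C2 rises to a double bond. The one group that is changed is the further substituent, and it sits on C2, itself a reacting atom. In the acetoxymethyl member, C2 bears a methylene carbon that carries an acetate oxygen. In the ethoxycarbonyl member, C2 bears directly the carbonyl carbon of an ethyl ester. Each reaction yields nitrous acid, which holds N4, O1, O6 and H8, and a cyclohexene with the changed group on its alkene carbon C2.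

Gaps of 1.0 kcal/mol or less are left uncalled; the zero of both barriers is the reactant at its lowest located minimum; electronic energy and the level B3LYP-D3(BJ)/def2-SVP apply to every barrier here; each structure is the one optimised in the gas phase, with the solvent model added by a single-point calculation.

In the gas phase the calculation gives 44.7 kcal/mol for the acetoxymethyl member and 41.5 kcal/mol for the ethoxycarbonyl member: the ethoxycarbonyl member has the lower barrier, by 3.2 kcal/mol.

In a conductor-like polarizable continuum model of acetonitrile one finds a barrier of 44.7 kcal/mol for the acetoxymethyl member and of 41.3 kcal/mol for the ethoxycarbonyl member: the two lie 3.4 kcal/mol apart, and the ethoxycarbonyl member has the lower barrier.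

The barriers move by 0.0 kcal/mol for the acetoxymethyl member and by -0.2 kcal/mol for the ethoxycarbonyl member between the gas phase and the conductor-like model of acetonitrile: the gap (the ethoxycarbonyl member's barrier less the acetoxymethyl member's) goes from -3.2 kcal/mol to -3.4 kcal/mol and so moves by 0.2 kcal/mol.

Across 88 counted pairs of 93 reactions in this class, a single barrier moves by a median of 0.4 kcal/mol, the gap of a pair by a median of 0.5 kcal/mol, signs left aside; eight of ten gaps stay within 1.0 kcal/mol; where the gap is called in the gas phase, in 46 pairs, the order holds in the conductor-like model of acetonitrile in 40, turns in none and is too close to call in 6; the class's count takes in this pair too.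

Should a further pair of this class come up, what the gap is in the gas phase serves as the estimate in the conductor-like model of acetonitrile, and eight of ten stay within 1.0 kcal/mol of that; a barrier's own median move, 0.4 kcal/mol, does not exceed a gap's 0.5 kcal/mol; how true the continuum model is lies outside these numbers.

Worked on this pair: a move of 0.2 kcal/mol, within the allowance of 1.0 kcal/mol; the ethoxycarbonyl member has the lower barrier in the gas phase and in the conductor-like model of acetonitrile alike: the order holds.

How often such an estimate holds was counted on some computed cases of the class; for further cases it may hold less often.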